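The groups at the reacting atoms stand in the drawing of the step: `COC(=O)C[N+:2](=[CH2:7])[O-:1].CO[C:5]#[CH:8]>>COC(=O)C[N:2]1[CH2:7][CH:8]=[C:5](OC)[O:1]1`. As drawn, from left to right, this step is a 1,3-dipolar cycloaddition of a nitrone to an alkyne. The nitrone `[CH2:7]=[N+:2]([O-:1])CC(=O)OC` has its formally positive nitrogen N2 bonded to three neighbours: the formally negative oxygen O1, the methylene end C7 through a double bond, and a methylene carbon that carries the methyl ester group. The alkyne `[CH:8]#[C:5]OC` is terminal: C8 bears one hydrogen, and C5 bears a methoxy group through its oxygen. The product `COC(=O)C[N:2]1[CH2:7][CH:8]=[C:5](OC)[O:1]1` is a neutral molecule with a five-membered ring, whose atoms run N2, C7, C8, C5, O1 and back to N2. Two bonds are new on the product side: C7-C8 joins the methylene end to the hydrogen-bearing alkyne carbon, and O1-C5 joins the oxygen to the methoxy-bearing alkyne carbon. No pair of atoms bonded on the reactant side is parted. C7-N2 drops to a single bond, and C8-C5, a triple bond in the alkyne, is a double bond in the ring. The formal charges on N2 and O1 are gone. The comparison is of electronic energies in the gas phase; each reaction energy is taken between the separate, relaxed molecules of the two sides; the geometries come from B3LYP-D3(BJ)/def2-SVP and stay the same at both levels. From B3LYP-D3(BJ)/def2-SVP to B3LYP-D3(BJ)/def2-TZVP this step's reaction energy goes from -63.6 kcal/mol to -54.9 kcal/mol; that is a shift of +8.7 kcal/mol. Within the class, over 416 counted steps, the shift has its median at +7.6 kcal/mol; +6.4 kcal/mol to +8.9 kcal/mol holds eight of ten; this step, one of those counted, lies inside that span. As to a further step of the class, the class's rule gives that step's reaction energy at B3LYP-D3(BJ)/def2-TZVP as the one at B3LYP-D3(BJ)/def2-SVP plus 7.6 kcal/mol, with a margin of 1.3 kcal/mol, that span's farthest reach from its median; the margin tells how well the one level can stand in for the other in this class, not how accurate either is. For this step the rule yields -63.6 kcal/mol plus 7.6 kcal/mol, that is -56.0 kcal/mol; the calculation at B3LYP-D3(BJ)/def2-TZVP has -54.9 kcal/mol; the difference, 1.1 kcal/mol, is inside the margin.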